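Bonds to make and break, read by their labels off `C[S@@:8](=[O:1])[CH2:3][CH2:9]c1ccco1>>C[S:8][OH:1].c1coc([CH:9]=[CH2:3])c1`: H9-O1 forms, H9-C9 breaks, C3-S8 breaks, S8-O1 drops to a single bond, and C9-C3 rises to a double bond. The step drawn here, read from left to right, is a sulfoxide syn elimination.

The reactant, `C[S@@:8](=[O:1])[CH2:3][CH2:9]c1ccco1`, is one neutral molecule built around a sulfur atom. S8 carries a methyl group, O1 on a drawn double bond, and the chain carbon C3, and the drawing fixes the configuration at S8. C3 is a methylene carbon joined to S8 and to C9. C9 is a second methylene carbon, and one of its two hydrogens is the named H9. Its remaining substituent is a furan ring, a five-membered ring of four carbons and one oxygen, attached through the ring carbon next to the ring oxygen. The atoms that have to meet stand apart in the drawing: O1 sits on S8, H9 sits on C9, and C3 lies between S8 and C9 in the chain. No atom of the furan ring carries a label, and the ring is drawn the same on both sides of the arrow.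

One molecule goes in and two come out. In `C[S:8][OH:1]`, a sulfenic acid, O1 now bears the former H9, S8 keeps its methyl group and O1, and the drawing has no configuration mark at S8. In `[CH2:3]=[CH:9]c1ccco1`, a vinylfuran, the new double bond joins C9 and C3, C9 now bears one hydrogen and C3 bears two.

Counted from the reactant at its lowest located minimum: electronic energies, gas phase, geometries from B3LYP-D3(BJ)/def2-SVP throughout. This step's barrier reads 30.2 kcal/mol at M06-2X/def2-TZVP and 32.0 kcal/mol at ωB97M-V/def2-TZVP, a move by +1.8 kcal/mol. For that change the class's median is +1.6 kcal/mol over 60 steps computed alike; eight of ten lie between +1.2 kcal/mol and +1.8 kcal/mol; this step lies at the upper edge of that span. The barrier at M06-2X/def2-TZVP with the class's median added came within 0.4 kcal/mol of the barrier at ωB97M-V/def2-TZVP in eight of ten or more of these steps: allow for as much on a next step of the class. On this step itself 30.2 kcal/mol with the median added gives 31.8 kcal/mol, 0.2 kcal/mol from the 32.0 kcal/mol at ωB97M-V/def2-TZVP: within that allowance; with nothing added the two barriers lie 1.8 kcal/mol apart; this step is itself among the 60 steps counted.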